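You asked: how high is the barrier for the step `C[C:2](C)=[N:7][CH:8](C)[C:9](N)=O>>C[C:2](C)=[N+:7]([C:9](N)=O)[CH-:8]C`, and what does its transition state look like?

The forecaster reasoned that C9 would migrate from C8 over to N7, with the electron pair of the old bond staying behind on C8. Before we follow that thought, let us read the drawing slowly, since everything below starts from it. On the left, C2 bears two methyl groups and a double bond to N7. N7 is joined to C8, and C8 bears a methyl group and the amide carbon C9. On the right, N7 carries a formal plus charge and is bonded to C9, while C8 carries a formal minus charge and keeps its methyl group. So C9-N7 forms and C8-C9 breaks.

Now back to the forecaster, who had only these structures to go on. It pictured a three-membered arrangement in which C9 would be partly bonded to C8 and N7 at once. The forecaster judged that several things should push the barrier up. It argued, mistakenly, that a carbonyl carbon would be a poor group to migrate toward the lone pair on N7; in fact a carbonyl group can accept a lone pair into its π* orbital, which makes such a shift easier than for an alkyl group. It also reasoned that the amide group on nitrogen could give the anionic carbon no help by conjugation. The forecaster concluded that the step should be strongly endothermic and that the transition state should resemble the product. It expected C8-C9 to be largely broken at that point and C9-N7 to be fairly advanced, with the amide carbon leaning toward nitrogen. The forecaster guessed a figure for the barrier and for each of the two lengths, and it expected a late transition state.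

Let us now take the calculation one question at a time, and begin with the energy. One convention comes first: barriers are counted from the minimum at the reactant end of the path; unless something else is named they are given in electronic energy, in the gas phase, at ωB97M-V/def2-TZVP//B3LYP-D3(BJ)/def2-SVP.

How high is the climb? For this shift of C9, the calculation arrives at a barrier in electronic energy above the minimum at the reactant end of the path at ωB97M-V/def2-TZVP//B3LYP-D3(BJ)/def2-SVP in the gas phase that comes to 69.1 kcal/mol. The blind forecast of 58.0 kcal/mol for the barrier in electronic energy above the minimum at the reactant end of the path at ωB97M-V/def2-TZVP//B3LYP-D3(BJ)/def2-SVP in the gas phase lies 11.1 kcal/mol under the calculated value.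

The balance of the whole step is a 49.7 kcal/mol reaction energy in electronic energy between the minima at the two ends of the path at ωB97M-V/def2-TZVP//B3LYP-D3(BJ)/def2-SVP in the gas phase. As for the course of the path, the path has a single stage.

Next come the two bonds, one at a time, starting with the one that breaks. The length of C8-C9 runs from C8-C9 at 1.54 Å at the reactant end of the path to C8-C9 at 1.89 Å at the transition state. The forecast of 2.05 Å for C8-C9 is 0.16 Å longer than the calculated value.

Now take the bond that forms. The calculation sets C9-N7 at 1.48 Å at the product end of the path beside C9-N7 at 1.52 Å at the transition state. The forecast of 1.75 Å for C9-N7 is 0.23 Å longer than the calculated value.

Lengths are one gauge, and two others remain: the bond orders are of Wiberg's kind, in the IAO basis and the charges are IAO charges, at B3LYP-D3(BJ)/def2-SVP.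

What happens on the atoms themselves? N7 goes from a charge of -0.31 e on N7 at the reactant end of the path to a charge of -0.13 e on N7 at the transition state. The carbon that is left behind goes from a charge of -0.04 e on C8 at the reactant end of the path to a charge of -0.16 e on C8 at the transition state. The migrating carbon goes from a charge of 0.43 e on C9 at the reactant end of the path to a charge of 0.47 e on C9 at the transition state.

Now look at the bonds through their orders. For the pair that forms and breaks, the calculation assigns a C9-N7 bond order of 0.75 and a C8-C9 bond order of 0.45. The two remaining bonds at N7 carry a C8-N7 bond order of 1.03 and a C2-N7 bond order of 1.51.

That leaves your second question, the look of the transition state. How far has each bond come? C9-N7 has made 86% of its change in bond order, and C8-C9 has made 52% of its change in bond order. C9-N7 is further along than C8-C9 at the transition state. The two forming and breaking bonds have made 69% of their change in bond order on average at the transition state. The blind forecast that the transition state would be late holds: the transition state is late.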